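`FC(F)(F)[C:3]([CH:6]=[CH2:1])=[CH2:9].CC(=O)OC[CH:5]=[O:2]`

Before I trust a barrier, I look at what hangs on the reacting atoms. One molecule is a four-carbon chain with two double bonds and a methylene group at each end, C9 and C1. The trifluoromethyl group stands on C3, right next to C9, and C6 carries a hydrogen. The other molecule is an aldehyde, C5 double-bonded to O2, with an acetoxymethyl group on C5.

The reaction as drawn is `FC(F)(F)[C:3]([CH:6]=[CH2:1])=[CH2:9].CC(=O)OC[CH:5]=[O:2]>>CC(=O)OC[C@H:5]1[CH2:9][C:3](C(F)(F)F)=[CH:6][CH2:1][O:2]1`. As drawn, from left to right, this step is a hetero-Diels-Alder reaction of a diene with a heterodienophile.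

Reading the product, C9-C5 and C1-O2 are the two new bonds, and they close a six-membered ring of C5, C9, C3, C6, C1 and O2. C3-C6 rises to a double bond. C9-C3 drops to a single bond, C6-C1 drops to a single bond, and C5-O2 drops to a single bond. The calculation locates an endo saddle point, with the acetoxymethyl group as the reference group, and there the reacting atoms form a ring of six atoms.

The saddle point and the minima on both sides were optimised at B3LYP-D3(BJ)/def2-SVP, and every other level here is a single point on those structures. How high is the barrier, what is the energy of the whole step, and how far do those two numbers differ from level to level?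

The level is B3LYP-D3(BJ)/def2-SVP in the gas phase, the energies are given in electronic energy and a barrier is counted from the separated molecules, unless something else is named. The starting point is a barrier of 16.2 kcal/mol above the separated molecules, in electronic energy at B3LYP-D3(BJ)/def2-SVP in the gas phase. For the whole step, the calculation has a reaction energy of -32.9 kcal/mol between the separate, relaxed molecules of the two sides, in electronic energy at B3LYP-D3(BJ)/def2-SVP in the gas phase.

Now the single points, taken in order of name. The first yields a barrier of 24.2 kcal/mol above the separated molecules, in electronic energy at B3LYP/6-31G(d)//B3LYP-D3(BJ)/def2-SVP in the gas phase. Its figure for the whole step is a reaction energy of -25.6 kcal/mol between the separate, relaxed molecules of the two sides, in electronic energy at B3LYP/6-31G(d)//B3LYP-D3(BJ)/def2-SVP in the gas phase. With B3LYP-D3(BJ)/def2-SVP as the reference, B3LYP/6-31G(d)//B3LYP-D3(BJ)/def2-SVP gives a barrier, counted from the separated molecules, that is 8.0 kcal/mol higher, in electronic energy in the gas phase.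

The second single point yields a barrier of 15.1 kcal/mol above the separated molecules, in electronic energy at B3LYP-D3(BJ)/6-31G(d)//B3LYP-D3(BJ)/def2-SVP in the gas phase. Its figure for the whole step is a reaction energy of -32.3 kcal/mol between the separate, relaxed molecules of the two sides, in electronic energy at B3LYP-D3(BJ)/6-31G(d)//B3LYP-D3(BJ)/def2-SVP in the gas phase.

The third brings a barrier of 18.0 kcal/mol above the separated molecules, in electronic energy at M06-2X/6-31G(d)//B3LYP-D3(BJ)/def2-SVP in the gas phase. Beside that barrier stands a reaction energy of -37.5 kcal/mol between the separate, relaxed molecules of the two sides, in electronic energy at M06-2X/6-31G(d)//B3LYP-D3(BJ)/def2-SVP in the gas phase. With B3LYP-D3(BJ)/def2-SVP as the reference, M06-2X/6-31G(d)//B3LYP-D3(BJ)/def2-SVP gives a barrier, counted from the separated molecules, that is 1.8 kcal/mol higher, in electronic energy in the gas phase.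

The fourth changes the basis set and brings a barrier of 21.4 kcal/mol above the separated molecules, in electronic energy at M06-2X/6-311+G(d,p)//B3LYP-D3(BJ)/def2-SVP in the gas phase. Beside that barrier stands a reaction energy of -32.7 kcal/mol between the separate, relaxed molecules of the two sides, in electronic energy at M06-2X/6-311+G(d,p)//B3LYP-D3(BJ)/def2-SVP in the gas phase. With B3LYP-D3(BJ)/def2-SVP as the reference, M06-2X/6-311+G(d,p)//B3LYP-D3(BJ)/def2-SVP gives a barrier, counted from the separated molecules, that is 5.2 kcal/mol higher, in electronic energy in the gas phase.

The fifth single point gives a barrier of 24.3 kcal/mol above the separated molecules, in electronic energy at ωB97X-D/def2-TZVP//B3LYP-D3(BJ)/def2-SVP in the gas phase. For the whole step, it gives a reaction energy of -31.3 kcal/mol between the separate, relaxed molecules of the two sides, in electronic energy at ωB97X-D/def2-TZVP//B3LYP-D3(BJ)/def2-SVP in the gas phase. With B3LYP-D3(BJ)/def2-SVP as the reference, ωB97X-D/def2-TZVP//B3LYP-D3(BJ)/def2-SVP gives a barrier, counted from the separated molecules, that is 8.1 kcal/mol higher, in electronic energy in the gas phase.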